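At the reactant end of the path no bond has started to change, and everything stands as drawn: `CCCc1ccccc1[C:9]1=[CH:5][C:4](=[O:2])[C:1](=[O:3])[O:6]1>>CCCc1ccccc1[C:9]([CH:5]=[C:4]=[O:2])=[O:6].[C-:1]#[O+:3]`. As drawn, from left to right, this step is a loss of carbon monoxide from a furan-2,3-dione to an alpha-oxoketene.

Take the left side as it stands. The reactant is a single molecule built on a five-membered ring, and walking round that ring gives C9, C5, C4, C1 and O6, with O6 closing back onto C9. The one carbon-carbon double bond of the ring is C5-C9. C4 carries O2 as a ketone carbonyl. C1 carries O3 as another carbonyl, and C1 is also bonded to the ring oxygen O6, which makes an ester link inside the ring. The two carbonyl carbons C1 and C4 are direct neighbours. Neither of them bears any further group: each has its two ring neighbours and its carbonyl oxygen. C5 bears a single hydrogen, the one hydrogen on the five-membered ring. C9 bears the aryl group, a benzene ring with a propyl chain on the carbon next to the one bonded to C9. That propyl chain stands one position along from the link to C9, and neither it nor the benzene ring has a bond on the list of changes.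

Now the right side. One molecule goes in, two come out, and nothing is added from outside. Two bonds break, O6-C1 and C1-C4, and both of them end at C1. No link forms between atoms that were apart. C1 is lost with O3 as carbon monoxide, drawn with a triple bond, a negative formal charge on carbon and a positive one on oxygen. What remains of the ring is an open chain. O6 now hangs on C9 alone, and O6-C9 rises to a double bond, so C9 becomes a ketone carbon carrying the aryl group. C5-C9 drops to a single bond. C4-C5 rises to a double bond. C4 and O2 are drawn doubly bonded on both sides, so C4 ends with a double bond to each of its two neighbours, the ketene unit. C5 keeps its hydrogen and stands between the ketone carbon and that unit.

Energies are electronic, at B3LYP-D3(BJ)/def2-SVP in the gas phase, counted from the minimum at the reactant end of the path; how far a bond has come means the share made of its change in Wiberg bond order between the path's two ends. 27.7 kcal/mol up to the saddle point, +18.0 kcal/mol from end to end of the path. The saddle point in numbers: O6-C1 2.06 Å (bond order 0.26) and C1-C4 2.08 Å (bond order 0.36). At the saddle point the two breaking bonds have come 67% of their way on the mean; its class, 158 steps computed alike, has a median of 69%, with eight of ten from 65% to 74%: this step lies inside that span. These steps split at their median reaction energy, +18.8 kcal/mol: the less uphill half has its saddle points at a median of 67%, the other half at 72%: in this class the bonds have come less far at the saddle points of the less uphill steps; this step is of the less uphill half. Beside two other classes computed alike, from the most downhill on, each with its median reaction energy and the median of how far the bonds have come at its saddle points: 205 steps of the kind a 1,3-dipolar cycloaddition of a nitrile sulfide to an alkyne: -75.4 kcal/mol, 18%; 415 steps of the kind a 1,3-dipolar cycloaddition of a nitrone to an alkene: -20.9 kcal/mol, 39%; this step's own class, 158 steps: +18.8 kcal/mol, 69%. In 78 of every 100 steps of this step's class the bond that stands in O6-C1's place is further along at the saddle point than the one in C1-C4's, in 0 the other way round; in 22 the two are level or no call can be made; in this step O6-C1 is the further along. Within 5 points of the median of this step's class: there lie eight of ten or more of its steps, and so much a next step of the class has to allow for; less far the less uphill that next step is.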